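In `C[C:2]#[N+:6][CH-:3]/[C:8](C)=[N:1]/c1cccnc1` a methyl group sits on C2 and a second methyl group on C8, while N1 carries the pyridine ring. The chain runs C2, N6, C3, C8, N1. N6 bears the formal positive charge, and C3, with its one hydrogen, bears the formal negative charge. On the other side stands `C[c:2]1[n:6][cH:3][c:8](C)[n:1]1-c1cccnc1`.

The step drawn here, read from left to right, is a ring closure of a C-imidoyl nitrile ylide to an imidazole.

From the drawing, one bond forms, C2-N1, and it joins the two ends of that chain. The product ring has five members, two of them nitrogen. C2-N6 is drawn triple on the left, C8-N1 double and C3-C8 single, and on the right these stand in the new ring.

How close are C2 and N1 at the transition state? How far has the rebonding along the chain gone by then? Does charge shift at either end on the way there? How high is the climb, and where does the step end?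

Start with the distance. The calculation has C2-N1 at 2.62 Å at the transition state, and the new ring has C2-N1 at 1.39 Å at the product end of the path.

By bond order is meant the Wiberg bond order in the IAO basis, by charge the IAO charge, at B3LYP-D3(BJ)/def2-SVP. The forming bond shows a bond order of 0.16 for C2-N1 at the transition state, and C2-N1 stands at 8% of its change in bond order. Along the chain the optimised structure has a bond order of 2.14 for C2-N6, a bond order of 1.62 for C8-N1 and a bond order of 1.19 for C3-C8. The transition state is early.

Now the two ends of the chain. The nitrogen end carries -0.33 e on N1 at the reactant end of the path and -0.33 e on N1 at the transition state. The carbon end carries 0.06 e on C2 at the reactant end of the path and 0.12 e on C2 at the transition state.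

That leaves the energy. What follows is electronic energy at ωB97X-D/def2-TZVP on geometries from B3LYP-D3(BJ)/def2-SVP in the gas phase wherever nothing else is named, with each barrier counted from the minimum at the reactant end of the path. The climb comes out as a barrier in electronic energy above the minimum at the reactant end of the path at ωB97X-D/def2-TZVP//B3LYP-D3(BJ)/def2-SVP in the gas phase that comes to 1.6 kcal/mol. The step closes with a -61.5 kcal/mol reaction energy in electronic energy between the minima at the two ends of the path at ωB97X-D/def2-TZVP//B3LYP-D3(BJ)/def2-SVP in the gas phase.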